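The forecaster thought the step `Fc1cccc([CH2:5][OH:7])c1.C1CC1[CH:4]=[O:2]>>Fc1cccc([CH:5]=[O:7])c1.C1CC1[CH2:4][OH:2]` would be costly. As drawn, from left to right, this step is an uncatalysed transfer of two hydrogens from an alcohol to a carbonyl group. Partner A is `[OH:7][CH2:5]c1cccc(F)c1`, which bears C5, H5, O7 and H7, and partner B is `[O:2]=[CH:4]C1CC1`, which bears O2 and C4. The drawing fixes what must change: H5 leaves C5 for C4, and H7 leaves O7 for O2. Two bonds form and two break, while C4-O2 drops to a single bond and C5-O7 rises to a double bond.

The forecaster reasoned that the carbonyl group would have no metal or acid to polarise it. It argued that H5 would have to leave one carbon and arrive at another with little charge separation to help it. It expected the two hydrogens to be held in a ring at once, and it judged that arrangement costly. The forecaster concluded that the barrier would be high. It pictured O7-H7 stretched and H7-O2 already shortened, with H7 roughly shared between O7 and O2. The forecaster judged the two sides close to balanced in energy. It concluded that the transition state should be central.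

What has to be known before any of this can be weighed? The first question is whether a single saddle point links the two sides. The path runs in one stage, through a transition state with a single imaginary frequency of 1508i cm-1.

Next come the energies. Unless the sentence names something else, read every energy as electronic energy at PBE0-D3(BJ)/def2-TZVP on geometries from B3LYP-D3(BJ)/def2-SVP in the gas phase and every barrier as measured from the separated molecules. What does the step cost from end to end? The calculation gives a -0.5 kcal/mol reaction energy in electronic energy between the separate, relaxed molecules of the two sides at PBE0-D3(BJ)/def2-TZVP//B3LYP-D3(BJ)/def2-SVP in the gas phase. And what is the climb made of? Each partner pays to distort, and the distorted pair then interact. The 48.8 kcal/mol of electronic energy to distort partner A, the 16.0 kcal/mol of electronic energy to distort partner B and the electronic interaction energy of -45.4 kcal/mol between them add up to the barrier of 19.4 kcal/mol in electronic energy above the separated molecules at B3LYP-D3(BJ)/def2-SVP in the gas phase. The final height of the climb is a barrier of 20.4 kcal/mol in electronic energy above the separated molecules at PBE0-D3(BJ)/def2-TZVP//B3LYP-D3(BJ)/def2-SVP in the gas phase. The blind forecast of 34.0 kcal/mol for the barrier in electronic energy above the separated molecules at PBE0-D3(BJ)/def2-TZVP//B3LYP-D3(BJ)/def2-SVP in the gas phase lies 13.6 kcal/mol over the calculated value.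

How far has H7 moved from O7? The bond it leaves starts from O7-H7 measuring 0.97 Å at the reactant end of the path, and the saddle point has O7-H7 measuring 1.20 Å at the transition state. The forecast of 1.15 Å for O7-H7 is 0.05 Å shorter than the calculated value and counts as a hit. What of the receiving oxygen? It carries H7-O2 measuring 0.97 Å at the product end of the path and H7-O2 measuring 1.18 Å at the transition state. The forecast of 1.25 Å for H7-O2 is 0.07 Å longer than the calculated value and counts as a hit.

That leaves H5, which must be checked on its own. It starts from H5-C5 measuring 1.11 Å at the reactant end of the path and ends at H5-C4 measuring 1.11 Å at the product end of the path. The saddle point has H5-C5 measuring 1.35 Å at the transition state and H5-C4 measuring 1.35 Å.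

Lengths answer only part of the question of how far each bond has come, and a sceptic wants a second measure. The bond orders are of Wiberg's kind, in the IAO basis and the charges are IAO charges, at B3LYP-D3(BJ)/def2-SVP. The two carbon-oxygen bonds stand with C5-O7 with a bond order of 1.30 at the transition state and C4-O2 with a bond order of 1.30. Around H5, H5-C5 has made 51% of its change in bond order, and H5-C4 has made 49% of its change in bond order. Around H7, O7-H7 has made 51% of its change in bond order, and H7-O2 has made 51% of its change in bond order. Where, then, does the saddle point stand on the path? The four forming and breaking bonds have made 50% of their change in bond order on average. The blind forecast that the transition state would be central holds: the saddle point is central. On the same geometries the more reliable ωB97M-V/def2-TZVP gives this step a barrier of 28.2 kcal/mol.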